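`C[CH2:9][OH:4].FC(F)(F)Oc1cccc([CH:2]=[O:3])c1`

Let us begin with what we can read off the board. C9 carries a methyl group, a spare hydrogen, H9 and the hydroxyl oxygen O4, and O4 holds H4. C2 is the carbonyl carbon of an aldehyde, double-bonded to O3 and attached to a benzene ring. That ring carries a trifluoromethoxy group meta to C2. Written out in full, we have `C[CH2:9][OH:4].FC(F)(F)Oc1cccc([CH:2]=[O:3])c1>>C[CH:9]=[O:4].FC(F)(F)Oc1cccc([CH2:2][OH:3])c1`. As drawn, from left to right, this step is an uncatalysed transfer of two hydrogens from an alcohol to a carbonyl group. Two bonds form, H9-C2 and H4-O3, and two break, H9-C9 and O4-H4. On the drawing, C9-O4 rises to a double bond and C2-O3 drops to a single bond.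

What might we look for before any numbers arrive? The forecaster reasoned that both hydrogens would move within a single cyclic arrangement. The path should then run in one stage through one transition state. The forecaster judged the exchange to be close to balanced, with one carbinol hydrogen and one carbonyl traded for the same kinds. A transition state should then lie centrally between the two ends. The forecaster reasoned that O4 would need alkoxide character for C9 to release H9. So O4-H4 should change before H9-C9 along the path. The forecaster inferred the barrier from the cost of an uncatalysed transfer in the gas phase, and it reasoned that the aryl group and its substituent would trim that cost.

Now we follow the path itself. Energies are given in electronic energy at B3LYP-D3(BJ)/def2-SVP in the gas phase and a barrier is counted from the complex of the two partners, unless something else is named. By bond order is meant the Wiberg bond order in the IAO basis, by charge the IAO charge. Let us keep our eyes on H9 and H4: 25% into the stretch of the path in which the bonds change, the electronic energy at B3LYP-D3(BJ)/def2-SVP in the gas phase stands at 19.3 kcal/mol above the complex of the two partners; H9-C2 is 1.68 Å long (bond order 0.12), H4-O3 is 1.49 Å long (0.16), H9-C9 is 1.12 Å long (0.82), O4-H4 is 0.99 Å long (0.72).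

Where does the transition state lie? 51% of the stretch of the path in which the bonds change lies before the transition state. Turning to the bonds themselves, the blind forecast that the transition state would be central holds: the four forming and breaking bonds have made 52% of their change in bond order at the transition state, on average: by that measure (under 40% early, over 60% late) it is central; where it lies on the way, in per cent of the stretch, is another measure. H9-C2, H4-O3, H9-C9 and O4-H4 are about equally far along at the transition state.

Do the four bonds change one after the other? The blind forecast that O4-H4 would change before H9-C9 along the path stays open: the calculation does not settle it. The forecast that the path would run in one stage holds: along the path the bonds change in one stage.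

How high does the saddle point stand? The climb comes out as a barrier of 36.2 kcal/mol at ωB97M-V/def2-TZVP//B3LYP-D3(BJ)/def2-SVP in the gas phase, in electronic energy, above the complex of the two partners. Right beside it stands a barrier of 32.7 kcal/mol at B3LYP-D3(BJ)/def2-SVP in the gas phase, in electronic energy, above the complex of the two partners. The blind forecast of 38.0 kcal/mol for the barrier in electronic energy above the complex of the two partners at B3LYP-D3(BJ)/def2-SVP in the gas phase came out 5.3 kcal/mol too high.

Past the saddle point, we look at H9 and H4 once more: 96% into the stretch of the path in which the bonds change, the electronic energy at B3LYP-D3(BJ)/def2-SVP in the gas phase stands at 15.9 kcal/mol above the complex of the two partners; H9-C2 is 1.11 Å long (bond order 0.87), H4-O3 is 0.98 Å long (0.75), H9-C9 is 1.87 Å long (0.06), O4-H4 is 1.60 Å long (0.12). From the point at 96% of that stretch the energy has 12.5 kcal/mol yet to fall to the minimum at the product end of the path. The calculation gives a 3.4 kcal/mol reaction energy at B3LYP-D3(BJ)/def2-SVP in the gas phase, in electronic energy, between the minima at the two ends of the path.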